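How high is the barrier here? Turn to the drawing before you reach for any figure.

`[CH2:1]1[CH2:6][N:8]([CH2:7][CH2:4][CH:2]1[CH2:3]CN1C(c2ccccc2C1=O)=O)[CH3:5]`

You see a saturated ring of carbons around one nitrogen, N8, which carries the methyl group C5. Opposite it, C2 carries a chain that begins at C3 and ends on the nitrogen of an imide fused to a benzene ring. The moving part, C7-C4-C2-C1-C6-N8, is every atom of the saturated ring. Energies and structures were computed with the neural network potential OrbMol v2. What happens to the ring? The step is a piperidine ring passing out of its chair. Which chair do you start from? The chair is the one in which C3 on C2 is equatorial and C5 on N8 is axial. The path starts from this chair, which need not be the lower one. A chair lies at the start and a twist-boat at the end.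

A forecaster looked at this drawing and began from the familiar chair-to-twist-boat path of the all-carbon ring, with its half-chair-like saddle. Nitrogen was thought to soften the ring a little, its bonds to C6 and C7 being shorter and its torsions easier to distort. The main feature, in the forecaster's view, was the start: the methyl C5 on N8 sat axial, already pressed against the axial hydrogens on C1 and C4. Leaving the chair was expected to relieve much of that strain as the methyl swung to a more open position, taking a good part of it off both the barrier and the end energy. The equatorial C3 on C2 was judged to stay pseudo-equatorial and add little, and the remote, floppy imide chain to add only small, nearly cancelling dispersion changes. The forecaster therefore settled on a barrier somewhat under that of the all-carbon ring and a twist-boat lying above the start in a shallow well.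

Now for the calculation. The potential imitates ωB97M-V/def2-TZVPD. What does it give? Gas-phase electronic energy is meant, measured from the first minimum. The path passes over a saddle point 12.1 kcal/mol above the start. One initial conformer stands behind the barrier. The end lies 5.0 kcal/mol above the start, and the twist-boat sits behind a barrier of 7.1 kcal/mol for the way back. How does the ring move along the path? In the chair the ring's puckering amplitude is 0.55 Å, at the transition state 0.56 Å, in the twist-boat 0.77 Å. The sum of the three bond angles at N8 goes from about 335° in the chair to 338° at the saddle point and to about 335° in the twist-boat. The step ends short of the opposite chair, which was left out.

How did the forecast fare? The guess of 8.5 kcal/mol for the barrier ended up 3.6 kcal/mol too low. The forecast of 3.5 kcal/mol for the end minus the start proved 1.5 kcal/mol too low.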